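What happens to the barrier of this step between the two calculations, and what should I allow for on a next step of its kind?

Read the groups off the drawing, `[H]/N=[CH:1]/[C:8](=C)[N:7]=[C:5](C)C>>[H]/N=[CH:1]/[N+:7](=[C:5](C)C)[C-:8]=C`: C8 bears a methylene end, C1 bears an imine nitrogen with its hydrogen, and N7 is joined by a double bond to C5, which bears two methyl groups. The bonds that change in this step: a carbon-nitrogen bond forms and a carbon-carbon bond breaks; the members of its class, steps that start from one molecule, drawn from two public data sets and recomputed here, share this pattern. Of a structure only the changing bonds, and which of them have an atom in common, decide on membership; 10 non-hydrogen atoms is the largest member's size.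

The reactant is an open chain with no formal charge. The imine carbon C1, which also bears one hydrogen, is joined to C8, and C8 is joined to N7; C8 itself bears no hydrogen. C1 and N7 are both neighbours of C8, so the atom that changes partner moves between two adjacent positions. In this step C1-N7 forms and C8-C1 breaks, and the imine unit passes from carbon to nitrogen. New in the product is the bond from N7 to C1: N7 now has three carbon neighbours, C1, C5 and C8, and bears a formal positive charge, while C8, left with its methylene end and N7, bears a formal negative charge.

Both barriers are electronic energies in the gas phase, counted from the minimum at the reactant end of the path, on geometries from B3LYP-D3(BJ)/def2-SVP. At B3LYP/def2-SVP this step's barrier is 76.9 kcal/mol, at B3LYP-D3(BJ)/def2-SVP 78.0 kcal/mol: a move by +1.1 kcal/mol. That move has a median of -0.3 kcal/mol in its class (297 steps computed alike) and runs from -1.0 kcal/mol to +0.4 kcal/mol in eight of ten: this step lies over the upper end of that span. In the median the class hardly moves, by -0.3 kcal/mol: what matters is the allowance; for a next step of this class computed alike, add the class's median to its barrier at B3LYP/def2-SVP and allow 0.7 kcal/mol either way for the barrier at B3LYP-D3(BJ)/def2-SVP: the sum lay that near in eight of ten or more of the steps counted. With nothing added this step's barriers at B3LYP/def2-SVP and at B3LYP-D3(BJ)/def2-SVP lie 1.1 kcal/mol apart; with the median added the sum reads 76.6 kcal/mol and misses by 1.4 kcal/mol: outside the allowance; here the barrier at B3LYP/def2-SVP taken as it is lies nearer than the sum. The 297 steps counted include this step.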